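What sits on the reacting atoms of `COC(=O)[C:9]#[N+:5][N-:4]C.C1COC([C:1]#[N:8])O1>>COC(=O)[c:9]1[n:5][n:4](C)[c:1](C2OCCO2)[n:8]1`? C9 carries the methyl ester group through its carbonyl carbon, and N4 carries a methyl group. N5, between them, carries no group. C1 carries a carbon of a dioxolane, and N8 is the bare end of the cyano group. That dioxolane is a five-membered ring with two oxygens, and the carbon between the oxygens is the one attached to C1.

The step drawn here, read from left to right, is a 1,3-dipolar cycloaddition of a nitrile imine to a nitrile.

Which molecule brings which atoms? The nitrile imine `C[N-:4][N+:5]#[C:9]C(=O)OC` brings three atoms in a row: C9, N5 and N4. C9-N5 is drawn as a triple bond, with the formal plus charge on N5 and the formal minus charge on N4. The nitrile `[N:8]#[C:1]C1OCCO1` brings two atoms, C1 and N8, joined by the triple bond of the cyano group. The ester group and the dioxolane are drawn unchanged on both sides of the arrow.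

Which bonds are new? Two bonds form. C9-N8 joins the ester-bearing carbon of the nitrile imine to the nitrogen of the cyano group, and N4-C1 joins the methyl-bearing nitrogen to the cyano carbon. At the saddle point, C9, N5, N4, C1 and N8 form a ring of five atoms.

What becomes of the triple bonds? C9-N5 and N8-C1 are drawn as triple bonds in the reactants and as ring bonds in the product.

What is new in the product? `COC(=O)[c:9]1[n:8][c:1](C2OCCO2)[n:4](C)[n:5]1` is a neutral triazole, a five-membered ring of three nitrogens and two carbons, with N5 and N8 bare, the ester group on C9, the methyl group on N4 and the dioxolane on C1.

Geometries from B3LYP-D3(BJ)/def2-SVP; on them electronic energies in the gas phase, barriers from the separated molecules. 9.6 kcal/mol at M06-2X/def2-TZVP, 7.3 kcal/mol at ωB97M-V/def2-TZVP: this step's barrier moves by -2.3 kcal/mol between the two. The 32 steps of its class computed alike show -1.9 kcal/mol in the median for that change, eight of ten between -2.3 kcal/mol and -1.3 kcal/mol: this step lies at the lower edge of that span. The barrier at M06-2X/def2-TZVP with the class's median added came within 0.6 kcal/mol of the barrier at ωB97M-V/def2-TZVP in eight of ten or more of these steps: allow for as much on a next step of the class. For this step too the sum came within the allowance: 7.7 kcal/mol, 0.4 kcal/mol from its barrier at ωB97M-V/def2-TZVP; taken as it is, the barrier at M06-2X/def2-TZVP misses that at ωB97M-V/def2-TZVP by 2.3 kcal/mol; this step is one of the 32 steps counted.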